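`O=[C:8]=[C:3](F)F.CN(C)C(=O)[C:4]#[CH:1]`

Two bonds have to be made, C3-C4 and C8-C1, in the reaction `O=[C:8]=[C:3](F)F.CN(C)C(=O)[C:4]#[CH:1]>>CN(C)C(=O)[C:4]1=[CH:1][C:8](=O)[C:3]1(F)F`. As drawn, from left to right, this step is a [2+2] cycloaddition of a ketene with an alkyne to a cyclobutenone. In the ketene `O=[C:8]=[C:3](F)F`, the central carbon C8 carries the oxygen and is double-bonded to C3, and C3 carries two fluorine atoms. The alkyne `[CH:1]#[C:4]C(=O)N(C)C` has a terminal carbon C1 bearing one hydrogen and an inner carbon C4 bearing the carbonyl carbon of a dimethylamide group. The new bond C3-C4 joins the fluorine-bearing end of the ketene to the amide-bearing alkyne carbon, and the new bond C8-C1 joins the oxygen-bearing ketene carbon to the hydrogen-bearing alkyne carbon. C3-C8 drops to a single bond. C1-C4, a triple bond in the alkyne, is a double bond in the product. That product, `CN(C)C(=O)[C:4]1=[CH:1][C:8](=O)[C:3]1(F)F`, has a new four-membered ring of C3, C4, C1 and C8, in which C3 now bears four single bonds and C8 is a ring ketone carbon. On geometries from B3LYP-D3(BJ)/def2-SVP throughout: electronic energies in the gas phase, with barriers from the separated molecules. +2.7 kcal/mol: by so much this step's barrier moves from B3LYP-D3(BJ)/def2-SVP, 3.8 kcal/mol, to B3LYP-D3(BJ)/def2-TZVP, 6.5 kcal/mol. In its class the 102 steps computed alike have a median move of +3.0 kcal/mol; between +2.2 kcal/mol and +4.3 kcal/mol fall eight of ten moves: this step lies inside that span. For a next step of this class computed alike, add the class's median to its barrier at B3LYP-D3(BJ)/def2-SVP and allow 1.3 kcal/mol either way for the barrier at B3LYP-D3(BJ)/def2-TZVP: eight of ten or more of the steps counted came within the allowance. The bare distance between this step's two barriers is 2.7 kcal/mol; counting the median in, the sum is 6.8 kcal/mol, the distance 0.3 kcal/mol: within the allowance. This step is not among the 102 steps counted.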